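In `COc1ccccc1[C:5]#[C:8][CH2:4][O:7][CH:1]=[CH2:6]>>COc1ccccc1[C:5]([CH2:6][CH:1]=[O:7])=[C:8]=[CH2:4]`, the bond C6-C5 has to be made and the bond O7-C4 has to be broken. As drawn, from left to right, this step is a propargyl Claisen-type [3,3]-sigmatropic rearrangement to an allene.

The reactant is a vinyl propargyl ether. Its oxygen, O7, is bonded on one side to C1, the inner carbon of the vinyl group, which bears one hydrogen; the outer vinyl carbon, C6, is a terminal methylene with two hydrogens. On its other side O7 is bonded to the methylene carbon C4, which is attached to the alkyne carbon C8. The triple bond C8-C5 ends at C5, and C5 bears a benzene ring with a methoxy group in the ortho position. That ring and its methoxy group lie outside the set of reacting atoms, and the alkyne carbon C5 carries no hydrogen.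

The reacting atoms form one chain in the reactant, running C6, C1, O7, C4, C8, C5, and the new bond joins the two ends of this chain. At the saddle point these atoms form a ring of six atoms. Along the chain, C1-O7 rises to a double bond and C6-C1 drops to a single bond. At the far end, C4-C8 rises to a double bond and C8-C5 drops to a double bond.

New in the product are an aldehyde group, with C1 bearing O7 and one hydrogen, and an allene running C5, C8, C4, which ends in the methylene C4. C5 now bears the aryl ring and the methylene C6, and C6 links the allene to the aldehyde carbon.

Barriers from the reactant at its lowest located minimum, in electronic energy, in the gas phase, on geometries optimised at B3LYP-D3(BJ)/def2-SVP. From M06-2X/def2-TZVP to ωB97M-V/def2-TZVP this step's barrier goes from 35.1 kcal/mol to 33.2 kcal/mol: by -1.9 kcal/mol. In its class, 112 steps computed alike, the same change comes to -1.2 kcal/mol in the median and to between -1.8 kcal/mol and -0.9 kcal/mol in eight of ten: this step lies under the lower end of that span. For a next step of this class computed alike: add the class's median to the barrier at M06-2X/def2-TZVP and allow for 0.6 kcal/mol: in eight of ten or more of these steps the sum lay that near the barrier at ωB97M-V/def2-TZVP. For this step the sum did not come within the allowance: 33.9 kcal/mol, 0.7 kcal/mol from its barrier at ωB97M-V/def2-TZVP; with nothing added the two barriers lie 1.9 kcal/mol apart; this step is itself among the 112 steps counted.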